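The forecaster saw the structures and the list of the bonds that change, together with the level and the medium of the calculation, and it saw no number from that calculation. What it saw was this reaction: `COc1cc[n:6]cc1.C1CC[CH:4]([Br:7])C1>>COc1cc[n+:6]([CH:4]2CCCC2)cc1.[Br-:7]`. The step drawn here, read from left to right, is a Menshutkin-type alkylation of an azine at nitrogen by an alkyl halide. Partner A is `COc1cc[n:6]cc1`, which bears N6, and partner B is `[Br:7][CH:4]1CCCC1`, which bears C4 and Br7. Partner A is a six-membered ring with one nitrogen atom, and a methoxy group stands on the ring carbon opposite that nitrogen. Partner B is a five-membered ring of carbon atoms, with one bromine atom on one of them. N6 is the ring nitrogen of partner A, and C4 is the carbon of partner B that bears Br7; besides Br7, C4 carries two ring carbons and one hydrogen. N6-C4 forms and C4-Br7 breaks. Both reactants are neutral as drawn, while the product side holds a ring cation with its formal positive charge on N6 and a free bromide anion.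

The forecaster reasoned that the methoxy group should push electron density into the ring and make N6 a somewhat better nucleophile. The forecaster judged C4 to be a secondary centre that would react more slowly than a primary one. Bromide was expected to be a good leaving group. The forecaster thought that the polar medium should stabilise the charges being created. It reasoned that bringing two molecules together would add a further cost to the barrier. These points were expected to give one figure for the barrier. The forecaster reasoned that charge created from neutral molecules should place the transition state late, and that a secondary carbon and a moderately good nucleophile should push it further toward the product. The forecaster pictured C4-Br7 noticeably stretched and N6-C4 already fairly short. It concluded that the transition state would be late rather than central.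

The optimised transition state has a single imaginary frequency of 295i cm-1 and an angle N6-C4-Br7 of 155° at the transition state. The path runs in one stage. The breaking bond starts from a C4-Br7 distance of 2.03 Å at the reactant end of the path and reaches a C4-Br7 distance of 2.65 Å at the transition state. The forecast of 2.50 Å for C4-Br7 came out 0.15 Å too short, which counts as a hit. The forming bond stands at an N6-C4 distance of 2.44 Å and ends with an N6-C4 distance of 1.50 Å at the product end of the path. The blind forecast of 2.10 Å for N6-C4 at the transition state came out 0.34 Å too short.

How far has each bond come? The charges are IAO charges and the bond orders are of Wiberg's kind, in the IAO basis, at B3LYP-D3(BJ)/ma-def2-SVP (with p functions on hydrogen). The transition state has a bond order of 0.40 for C4-Br7 at the transition state and a bond order of 0.19 for N6-C4. In terms of progress, C4-Br7 has made 56% of its change in bond order, and N6-C4 has made 20% of its change in bond order. The two forming and breaking bonds have made 38% of their change in bond order on average. C4-Br7 is further along than N6-C4 at the transition state. The blind forecast that the transition state would be late does not hold: the transition state is early. Along the path C4-Br7 changes before N6-C4. N6-C4 makes up 50% of the stretching of the two forming and breaking bonds in the imaginary mode, and C4-Br7 makes up 50% of the stretching of the two forming and breaking bonds in the imaginary mode.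

The charges can be read atom by atom, from the reactant end to the transition state. The nitrogen end shows a charge of -0.36 e on N6 at the reactant end of the path, and then a charge of -0.27 e on N6 at the transition state. The carbon centre shows a charge of -0.08 e on C4 at the reactant end of the path, and then a charge of 0.12 e on C4 at the transition state. The leaving atom shows a charge of -0.19 e on Br7 at the reactant end of the path, and then a charge of -0.70 e on Br7 at the transition state. Between the two molecules, partner A has given up 0.15 e of charge at the transition state, and partner B has taken up 0.15 e of charge at the transition state.

The remaining questions concern energies. The level is ωB97X-D/def2-TZVP//B3LYP-D3(BJ)/ma-def2-SVP (with p functions on hydrogen) in a conductor-like polarizable continuum model of acetonitrile and the energies are given in free energy (harmonic, 1 M), unless something else is named; a barrier is counted from the separated molecules; the geometries were optimised in that medium too. For the frontier orbitals, the gap from the HOMO of partner A to the LUMO of partner B at B3LYP-D3(BJ)/ma-def2-SVP (with p functions on hydrogen), 6.5 eV, is smaller than the gap from the HOMO of partner B to the LUMO of partner A at B3LYP-D3(BJ)/ma-def2-SVP (with p functions on hydrogen), 6.8 eV. On the cost of reshaping each partner, the electronic distortion energy of partner A at B3LYP-D3(BJ)/ma-def2-SVP (with p functions on hydrogen) in a conductor-like polarizable continuum model of acetonitrile, 0.1 kcal/mol, is smaller than that of partner B, 17.7 kcal/mol. Between the distorted partners stands an electronic interaction energy of -7.7 kcal/mol between the two distorted partners at the transition state at B3LYP-D3(BJ)/ma-def2-SVP (with p functions on hydrogen) in a conductor-like polarizable continuum model of acetonitrile. The 0.1 kcal/mol of electronic energy to distort partner A, the 17.7 kcal/mol of electronic energy to distort partner B and the electronic interaction energy of -7.7 kcal/mol between them add up to the barrier of 10.1 kcal/mol in electronic energy above the separated molecules at B3LYP-D3(BJ)/ma-def2-SVP (with p functions on hydrogen) in a conductor-like polarizable continuum model of acetonitrile. For the step as a whole, the calculation gives a reaction energy in free energy (harmonic, 1 M) between the separate, relaxed molecules of the two sides at ωB97X-D/def2-TZVP//B3LYP-D3(BJ)/ma-def2-SVP (with p functions on hydrogen) in a conductor-like polarizable continuum model of acetonitrile that comes to -16.3 kcal/mol. For the climb itself, the computed result is a barrier in free energy (harmonic, 1 M) above the separated molecules at ωB97X-D/def2-TZVP//B3LYP-D3(BJ)/ma-def2-SVP (with p functions on hydrogen) in a conductor-like polarizable continuum model of acetonitrile that comes to 24.3 kcal/mol. The blind forecast of 25.0 kcal/mol for the barrier in free energy (harmonic, 1 M) above the separated molecules at ωB97X-D/def2-TZVP//B3LYP-D3(BJ)/ma-def2-SVP (with p functions on hydrogen) in a conductor-like polarizable continuum model of acetonitrile came out 0.7 kcal/mol too high, which counts as a hit.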